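`C[C:1](=[O:2])[CH:4]=[C:5]=[O:9].C[Si](C)(C)[C:8]#[CH:7]>>C[Si](C)(C)[c:8]1[c:5](=[O:9])[cH:4][c:1](C)[o:2][cH:7]1`

`C[C:1](=[O:2])[CH:4]=[C:5]=[O:9].Brc1ccc([C:8]#[CH:7])cc1>>C[c:1]1[o:2][cH:7][c:8](-c2ccc(Br)cc2)[c:5](=[O:9])[cH:4]1`

The two reactions shown share their class: either one, taken from left to right as drawn, is a [4+2] cycloaddition of an alpha-oxoketene with an alkyne to a 4H-pyran-4-one.

The single change between the two structures is the group on C8: the trimethylsilyl member carries a trimethylsilyl group there, the 4-bromophenyl member a 4-bromophenyl group. The left-hand side of each reaction holds two molecules. One is the alpha-oxoketene, which is the same in both members: the carbonyl carbon C1 bears O2 and is bonded to C4, and C4 is doubly bonded to the ketene carbon C5, which carries O9. The other is a terminal alkyne with the triple bond C7-C8 and a hydrogen on C7. The right-hand side of each reaction holds one molecule with a new six-membered ring. Its ring atoms run O2, C1, C4, C5, C8, C7. In both members, two bonds form: O2-C7 and C5-C8. No link between two atoms is gone from the right-hand side, but four drawn bonds change in kind. O2-C1 drops to a single bond, C4-C5 drops to a single bond, and C1-C4 rises to a double bond. C7-C8, triple on the left-hand side, is drawn double on the right-hand side. The varied group sits directly on C8 on both sides, so it stands on an atom whose bonds change. On the right-hand side, that atom is bonded to C5 and C7. In the trimethylsilyl member, silicon is the atom attached to C8. In the 4-bromophenyl member, a phenyl carbon is attached to C8, and the bromine stands para to it on that phenyl ring.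

Gas phase and electronic energy are common to the four reaction energies; structures are not part of the comparison: reactants and products are those optimised at B3LYP-D3(BJ)/def2-SVP for both levels; a reaction energy is, for both members, the difference between the separate, relaxed molecules of the two sides, left-hand side subtracted from right-hand side; which member has the lower, that is the more negative, reaction energy is said only for differences above 1.0 kcal/mol.

The trimethylsilyl member has a reaction energy of -60.9 kcal/mol at B3LYP-D3(BJ)/def2-SVP, the 4-bromophenyl member one of -62.3 kcal/mol; the difference comes to 1.4 kcal/mol, and the lower value belongs to the 4-bromophenyl member.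

At ωB97M-V/def2-TZVP, -52.7 kcal/mol is computed as the reaction energy of the trimethylsilyl member, -55.6 kcal/mol as that of the 4-bromophenyl member, so that the 4-bromophenyl member lies 2.9 kcal/mol lower.

Subtracting the trimethylsilyl member's reaction energy from the 4-bromophenyl member's gives the energy of a formal exchange: the 4-bromophenyl member's reaction forwards, the trimethylsilyl member's backwards.

From B3LYP-D3(BJ)/def2-SVP to ωB97M-V/def2-TZVP, +8.2 kcal/mol is the shift of the trimethylsilyl member's reaction energy and +6.7 kcal/mol that of the 4-bromophenyl member's; the difference reads -1.4 kcal/mol at B3LYP-D3(BJ)/def2-SVP and -2.9 kcal/mol at ωB97M-V/def2-TZVP and so changes by 1.5 kcal/mol.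

For 333 pairs from 229 reactions of the class, a reaction energy shifts by 6.0 kcal/mol in the median, a difference by 0.6 kcal/mol (sizes only); eight in ten differences change by 1.4 kcal/mol at most; a lower member is named at B3LYP-D3(BJ)/def2-SVP in 217 pairs; at ωB97M-V/def2-TZVP that member stays lower in 194, gives way in none, and the call is too close in 23; this pair was itself counted.

Given a further pair from this class, the difference at ωB97M-V/def2-TZVP can be put equal to the one at B3LYP-D3(BJ)/def2-SVP, a rule that is off by 1.4 kcal/mol or less eight times out of ten; the lower member stays the lower in 194 of 217 pairs that can be ranked; the 0.6 kcal/mol of a difference compares with 6.0 kcal/mol for a reaction energy on its own: at least double; the accuracy of either level is not what these counts test.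

Held against that rule, this pair's difference changes by 1.5 kcal/mol, outside the rule's 1.4 kcal/mol; the 4-bromophenyl member stays the lower member, at B3LYP-D3(BJ)/def2-SVP and at ωB97M-V/def2-TZVP.

How often such an estimate holds was counted on some computed cases of the class; for further cases it may hold less often.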